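`Cl/C([CH+:2][CH:8]=[CH2:4])=[CH:7]\[c:1]1ccccc1`

One bond has to be made, C4-C7, and none has to be broken outright, in this reaction: `Cl/C([CH+:2][CH:8]=[CH2:4])=[CH:7]\[c:1]1ccccc1>>ClC1=[CH:2][CH+:8][CH2:4][C@H:7]1[c:1]1ccccc1`. The step drawn here, read from left to right, is a 4 pi electrocyclic ring closure of a pentadienyl cation.

The reactant `[CH2:4]=[CH:8][CH+:2]/C(Cl)=[CH:7]/[c:1]1ccccc1` is an open chain of five carbons with one positive charge. Start at the methylene end: C4 carries two hydrogens and is double-bonded to C8. C8 carries one hydrogen and is bonded to C2. C2 carries one hydrogen and, as drawn, the positive charge. C2 is bonded to a carbon with no label that holds the chlorine atom, and that carbon is double-bonded to C7. C7 carries one hydrogen and the phenyl group, attached through its ring carbon C1. The drawn alkene geometry places the chlorine atom and the phenyl group on the same side of that double bond.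

The two ends of the chain are C4 and C7, and these are the carbons that have to meet. C4 has nothing on it but its hydrogens, while C7 brings the phenyl group, and the chlorine-bearing carbon stands right next to C7. As C4-C7 forms, C4-C8 drops to a single bond. The double bond at C7 is lost, and the chlorine-bearing carbon takes up a new double bond to C2.

The product `ClC1=[CH:2][CH+:8][CH2:4][C@H:7]1[c:1]1ccccc1` is a five-membered carbon ring closed by the new C4-C7 bond. C7 is now a saturated ring carbon, drawn as a stereocentre with one configuration, and the positive charge is drawn on C8.

Counted from the reactant at its lowest located minimum: electronic energies, gas phase, geometries from B3LYP-D3(BJ)/def2-SVP throughout. This step's barrier is 16.9 kcal/mol at B3LYP-D3(BJ)/def2-SVP and 16.8 kcal/mol at B3LYP-D3(BJ)/def2-TZVP: it moves by -0.1 kcal/mol. In its class, 188 steps computed alike, the same change comes to 0.0 kcal/mol in the median and to between -0.8 kcal/mol and +0.4 kcal/mol in eight of ten: this step lies inside that span. The class's median move, 0.0 kcal/mol, is small: what counts on a next step of this class computed alike is the allowance: the barrier at B3LYP-D3(BJ)/def2-SVP with the median added came within 0.8 kcal/mol of the barrier at B3LYP-D3(BJ)/def2-TZVP in eight of ten or more of these steps. On this step itself 16.9 kcal/mol with the median added gives 16.9 kcal/mol, 0.1 kcal/mol from the 16.8 kcal/mol at B3LYP-D3(BJ)/def2-TZVP: within that allowance; without the median added the miss is 0.1 kcal/mol; this step is one of the 188 steps counted.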